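`O=C1CC[N+:5](=[CH2:8])[N-:3]1.COC[CH:1]=[CH2:6]>>COC[C@@H:1]1[N:3]2C(=O)CC[N:5]2[CH2:8][CH2:6]1`

`O=C1CC[N+:5](=[CH2:8])[N-:3]1.COC(=O)[CH:1]=[CH2:6]>>COC(=O)[C@H:1]1[N:3]2C(=O)CC[N:5]2[CH2:8][CH2:6]1`

Each of the two reactions drawn here, read from left to right, is a 1,3-dipolar cycloaddition of an azomethine imine to an alkene.

One group is swapped between the two structures, and it hangs directly on C1: a methoxymethyl group in the methoxymethyl member, a methoxycarbonyl group in the methoxycarbonyl member. C1 is one of the reacting atoms, and it gains a bond. The alkene partners are methyl allyl ether and methyl acrylate, each with a terminal methylene carbon, C6, double-bonded to C1. The other partner is the same in both: a five-membered ring with two neighbouring nitrogens, N3 and N5, a carbonyl carbon on N3, and two methylene carbons linking that carbonyl to N5. N5 carries the positive charge and, through a double bond, an outer methylene carbon, C8; N3 carries the negative charge. In both members two bonds form, C8-C6 and N3-C1. C8-N5 drops to a single bond, and C6-C1 drops to a single bond. Each product is neutral and holds two five-membered rings sharing both nitrogens: the new ring runs N3, C1, C6, C8, N5. The ring carbonyl stays on N3, and C1 ends up as a stereocentre carrying the swapped group.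

For either member a barrier is the height above the separated molecules; no structure is optimised anew for either level: the geometries are those of B3LYP-D3(BJ)/def2-SVP; which barrier is the lower is said only for gaps over 1.0 kcal/mol; the barriers are given in electronic energy, in the gas phase.

At M06-2X/def2-TZVP the calculation gives 5.1 kcal/mol for the methoxymethyl member and 3.0 kcal/mol for the methoxycarbonyl member: the methoxycarbonyl member has the lower barrier, by 2.1 kcal/mol.

At ωB97M-V/def2-TZVP one finds a barrier of 4.7 kcal/mol for the methoxymethyl member and of 2.7 kcal/mol for the methoxycarbonyl member: the methoxycarbonyl member has the lower barrier, by 2.0 kcal/mol.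

With the change of level the methoxymethyl member's barrier moves by -0.4 kcal/mol and the methoxycarbonyl member's by -0.3 kcal/mol; with its sign, as the methoxycarbonyl member's barrier less the methoxymethyl member's, the gap reads -2.1 kcal/mol and then -2.0 kcal/mol: a move of 0.1 kcal/mol.

Taking the counted pairs of the class together, 242 pairs of 267 reactions, barriers move by 0.7 kcal/mol in the median, gaps by 0.2 kcal/mol, each taken without its sign; in eight of ten pairs the gap moves by 0.4 kcal/mol at most; where the gap is called at M06-2X/def2-TZVP, in 189 pairs, the order holds at ωB97M-V/def2-TZVP in 182, turns in none and is too close to call in 7; the class's count takes in this pair too.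

Where a further pair of the class comes in, carry the gap over from M06-2X/def2-TZVP to ωB97M-V/def2-TZVP unchanged and allow 0.4 kcal/mol, which covers eight cases of ten; a barrier by itself moves by 0.7 kcal/mol in the median, at least twice as far as a gap (0.2 kcal/mol); these numbers are on the change of level alone, not on how true either level is.

The gap of this pair moves by 0.1 kcal/mol, which lies within the 0.4 kcal/mol that covers eight cases of ten; and the order stands: the lower barrier is the methoxycarbonyl member's at M06-2X/def2-TZVP and at ωB97M-V/def2-TZVP.

How often such an estimate holds was counted on some computed cases of the class; for further cases it may hold less often.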